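Look at the step on the board: `O=[C:3]=[CH:5]Br.C1CO[CH:7]=[CH:8]C1>>O=[C:3]1[C@@H:5](Br)[C@@H:8]2CCCO[C@H:7]12`. The step drawn here, read from left to right, is a [2+2] cycloaddition of a ketene with an alkene to a cyclobutanone. Which bonds have to be made and broken? C5-C8 forms and C3-C7 forms, and those are the two new bonds. C5-C3 drops to a single bond, and C7-C8 drops to a single bond. What are the two molecules? In the ketene, you see C3 carrying the oxygen and doubly bonded to C5, and C5 carrying one bromine and one hydrogen. The alkene is a six-membered ring with one oxygen in it, and its double bond is C7-C8. What sits at those two carbons? C7 carries the ring oxygen and one hydrogen, while C8 carries one hydrogen and a ring methylene. Which new ring do you get? C3, C5, C8 and C7 make up a four-membered ring with C3 as its ketone carbon, and it shares C7-C8 with the six-membered ring. In the product as drawn, C5, C7 and C8 are stereocentres. The geometries are those optimised in the gas phase, and a solvent model enters by single-point energies on them; barriers are told in electronic energy, at B3LYP-D3(BJ)/def2-SVP; each barrier stands above the separated molecules. This step's barrier stands at 21.8 kcal/mol in the gas phase and at 16.5 kcal/mol in a conductor-like polarizable continuum model of acetonitrile, a shift of -5.3 kcal/mol with the change of medium. Across the 72 steps counted in this class, the shift of the barrier has -3.5 kcal/mol as its median and -5.8 kcal/mol to -1.8 kcal/mol as the span of eight in ten; this step, itself counted, lies within that span. Turning to a further step of this class, take 3.5 kcal/mol off the value in the gas phase, and the result estimates that step's barrier in the conductor-like model of acetonitrile; that estimate has a margin of 2.3 kcal/mol, the span's greatest distance from the median; such a margin leaves the continuum model's own error aside; the margin of this class is larger than half of its median shift (2.3 kcal/mol against 3.5 kcal/mol): in eight of ten counted steps the barrier shifts the same way, by -5.8 kcal/mol at one end and -1.8 kcal/mol at the other. Carried out on this step, the rule gives 21.8 kcal/mol less 3.5 kcal/mol, that is 18.3 kcal/mol; in the conductor-like model of acetonitrile the calculation finds 16.5 kcal/mol, and that leaves 1.8 kcal/mol, inside the margin; the barrier in the gas phase, left as it is, lies 5.3 kcal/mol from the value computed in the conductor-like model of acetonitrile.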